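`CC(C)(C)C[C:6]#[CH:3].C[B:2](Cl)[Cl:1]`

Look at the drawing before any energy. The alkyne is terminal: C3 carries a hydrogen, and C6 carries a methylene group that leads on to a tert-butyl group. On the other partner, boron B2 holds a methyl group and two chlorines, one of them Cl1. The step as drawn is `CC(C)(C)C[C:6]#[CH:3].C[B:2](Cl)[Cl:1]>>CC(C)(C)C/[C:6](=[CH:3]/[B:2](C)Cl)[Cl:1]`.

Reading across the arrow, C3-B2 forms, C6-Cl1 forms and B2-Cl1 breaks. C3-C6, a triple bond in the alkyne, is a double bond in the product. Boron ends up on the terminal carbon, and chlorine ends up on the carbon next to the methylene group.

The step drawn here, read from left to right, is a haloboration of an alkyne, boron and the halogen adding to one side over four centres.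

Anyone planning around this step has two plain questions. How high is the barrier? And how far does that number differ from one level of theory to another? The saddle point and the minima on both sides were optimised at B3LYP-D3(BJ)/def2-SVP, and each other level is a single point on those geometries. For the energies, here the level is B3LYP-D3(BJ)/def2-SVP in the gas phase, energies are told in electronic energy and a barrier is measured from the separated molecules, save where something else is named.

I take the other levels in turn and start with the shifts, since those are what a reader of a paper needs to have in mind. First, set against B3LYP-D3(BJ)/def2-SVP, B3LYP/6-31G(d)//B3LYP-D3(BJ)/def2-SVP raises the barrier, counted from the separated molecules, by 5.0 kcal/mol; both barriers are in electronic energy in the gas phase. With the basis set as the one change, set against B3LYP-D3(BJ)/def2-SVP, B3LYP-D3(BJ)/def2-TZVP//B3LYP-D3(BJ)/def2-SVP raises the barrier, counted from the separated molecules, by 2.8 kcal/mol; both barriers are in electronic energy in the gas phase. The last case changes both the method and the basis set: set against B3LYP-D3(BJ)/def2-SVP, M06-2X/def2-TZVP//B3LYP-D3(BJ)/def2-SVP raises the barrier, counted from the separated molecules, by 6.5 kcal/mol; both barriers are in electronic energy in the gas phase.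

Now the barriers themselves, in the same order. The level of the geometry has a barrier of 10.5 kcal/mol at B3LYP-D3(BJ)/def2-SVP in the gas phase, in electronic energy, above the separated molecules. The first single point gives a barrier of 15.5 kcal/mol at B3LYP/6-31G(d)//B3LYP-D3(BJ)/def2-SVP in the gas phase, in electronic energy, above the separated molecules. The second gives a barrier of 13.3 kcal/mol at B3LYP-D3(BJ)/def2-TZVP//B3LYP-D3(BJ)/def2-SVP in the gas phase, in electronic energy, above the separated molecules. The third gives a barrier of 17.0 kcal/mol at M06-2X/def2-TZVP//B3LYP-D3(BJ)/def2-SVP in the gas phase, in electronic energy, above the separated molecules.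

That leaves the other end of the path. What separates the alkyne and the borane from the product at each level? The step starts from a reaction energy of -20.1 kcal/mol at B3LYP-D3(BJ)/def2-SVP in the gas phase, in electronic energy, between the separate, relaxed molecules of the two sides. The next entry is a reaction energy of -14.2 kcal/mol at B3LYP/6-31G(d)//B3LYP-D3(BJ)/def2-SVP in the gas phase, in electronic energy, between the separate, relaxed molecules of the two sides. Then comes a reaction energy of -16.7 kcal/mol at B3LYP-D3(BJ)/def2-TZVP//B3LYP-D3(BJ)/def2-SVP in the gas phase, in electronic energy, between the separate, relaxed molecules of the two sides. The series closes with a reaction energy of -14.6 kcal/mol at M06-2X/def2-TZVP//B3LYP-D3(BJ)/def2-SVP in the gas phase, in electronic energy, between the separate, relaxed molecules of the two sides.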